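`C[C:7](=O)[C@@:8]1(C)[CH:1]=[CH:5][C:6](c2ccccc2F)=[CH:3]1`

One ring carbon, C8, carries two groups side by side, an acetyl group and a methyl group, and two bonds along the ring C6 carries a phenyl ring with fluorine at an ortho position: `C[C:7](=O)[C@@:8]1(C)[CH:1]=[CH:5][C:6](c2ccccc2F)=[CH:3]1>>C[C:7](=O)[C@H:3]1[C:8](C)=[CH:1][CH:5]=[C:6]1c1ccccc1F`. The step drawn here, read from left to right, is a [1,5]-sigmatropic shift of an acyl group around a cyclopentadiene ring.

The ring holds five carbons. In ring order from C8 come C1, C5, C6 and C3. C8 is the one saturated ring carbon, with four bonds to carbon: to C1, to C3, to the methyl carbon and to the acetyl carbon C7. It is drawn with a defined configuration. The two ring double bonds lie between C1 and C5 and between C3 and C6. C1, C5 and C3 each bear one hydrogen, while C6 bears the fluorophenyl group and no hydrogen. C3 is a ring neighbour of C8 and one end of a double bond, and the other end of that double bond is the aryl-bearing C6.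

The acetyl carbon C7 is the atom that changes its ring carbon. C7-C8 breaks, and C7-C3 forms in the same step. C3-C6 drops to a single bond, and C5-C1 drops to a single bond. C8-C1 rises to a double bond, and C6-C5 rises to a double bond. Inside the acetyl group nothing changes: C7 keeps its methyl group and its oxygen, and no hydrogen changes its carbon.

The product is again a cyclopentadiene, with its saturated carbon now at C3, which bears the acetyl group and one hydrogen and is drawn with a defined configuration. C8 now bears the methyl group alone, as one end of a new double bond.

In this class one molecule passes through the saddle point; level, geometries and harmonic frequencies: B3LYP-D3(BJ)/def2-SVP, gas phase; both barriers count from the reactant at its lowest located minimum. Vibrations keep half a quantum each even at absolute zero: the zero-point energy; its change on the way to the saddle point goes into the barrier. The barrier goes from 17.5 kcal/mol in electronic energy to 16.6 kcal/mol with zero-point energy: by -0.9 kcal/mol. In the 145 reactions counted for this class the median correction is -1.0 kcal/mol, four in five from -1.5 kcal/mol to -0.8 kcal/mol. Among these reactions a correction of -1.0 kcal/mol brought the electronic barrier to the one with zero-point energy, within a margin of 0.5 kcal/mol, in at least four cases in five. Here: 16.5 kcal/mol with the median correction, 16.6 kcal/mol by the calculation: 0.1 kcal/mol apart, inside the margin.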